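`C=[C:7]([O:9]C)/[CH:5]=[C:6](\C)O`

At the reactant end of the path the molecule is an open chain. O9 is bonded to C7 and carries a methyl group. C7 also holds a double bond to a methylene end and a single bond to C5. C5 carries one hydrogen and a double bond to C6, and C6 bears a methyl group and a hydroxyl group. C7 therefore has three neighbours, and so does C6.

The reaction as drawn is `C=[C:7]([O:9]C)/[CH:5]=[C:6](\C)O>>C=[C:7]=[CH:5][C@@:6](C)(O)[O:9]C`.

Reading the two sides against each other, the methoxy group moves from C7 to C6. One bond forms and one breaks: C6-O9 forms and C7-O9 breaks. C6-C5 drops to a single bond and C7-C5 rises to a double bond. On the right C7 has two neighbours, C5 and the methylene end, and it holds a double bond to each. C6 has four neighbours on the right: C5, its methyl carbon, the hydroxyl oxygen and O9. Both oxygens now stand on C6. The methyl group of O9 stays on O9, and the hydroxyl group stays on C6. In the calculation the reacting atoms form a ring of four atoms at the transition state: C5, C6, C7 and O9.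

Two conventions come next. What follows is electronic energy at B3LYP-D3(BJ)/def2-SVP in the gas phase wherever nothing else is named, with each barrier counted from the minimum at the reactant end of the path. Bond orders are Wiberg bond orders in the IAO basis and charges are IAO charges.

The atom to watch is O9, with the two carbons C6 and C7 on either side of it in the ring. How far does O9 stand from each of these carbons at a point on the climb, and how high is that point? 24% into the stretch of the path in which the bonds change, the electronic energy at B3LYP-D3(BJ)/def2-SVP in the gas phase stands at 52.6 kcal/mol above the minimum at the reactant end of the path; C6-O9 is 2.05 Å long (bond order 0.18), C7-O9 is 1.46 Å long (0.88).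

Where does the transition state lie? The transition state lies at 58% of the stretch of the path in which the bonds change, and judged by how far the bond changes have come, the transition state is central.

How high does the transition state stand? Computed for this step is a 64.5 kcal/mol barrier in electronic energy above the minimum at the reactant end of the path at B3LYP-D3(BJ)/def2-SVP in the gas phase. Beside it stands a 62.4 kcal/mol barrier in electronic energy above the minimum at the reactant end of the path at ωB97M-V/def2-TZVP//B3LYP-D3(BJ)/def2-SVP in the gas phase. The path has a single stage.

O9 is again the atom to watch, now at the far side of the saddle point. What are its distances to C6 and C7 there? 99% into the stretch of the path in which the bonds change, the electronic energy at B3LYP-D3(BJ)/def2-SVP in the gas phase stands at 32.0 kcal/mol above the minimum at the reactant end of the path; C6-O9 is 1.46 Å long (bond order 0.87), C7-O9 is 2.25 Å long (0.04). At 99% of that stretch the path is not yet at its end: the energy there lies 15.9 kcal/mol above the minimum at the product end of the path. The calculation finds a reaction energy in electronic energy between the minima at the two ends of the path at B3LYP-D3(BJ)/def2-SVP in the gas phase that comes to 16.1 kcal/mol.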